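The question: how high is the barrier of the step `Cl[C:7]1=[CH:5]C[CH:9]=[CH:8]1.CCC[CH:3]=[O:2]>>CCC[C@H:3]1[C@@H:9]2C[C@@H:5]([C:7](Cl)=[CH:8]2)[O:2]1` at each of four levels of theory, and what does each change of level do to it?

At the saddle point the reacting atoms form a ring of six atoms: C9, C8, C7, C5, O2 and C3. The transition state is endo, with the propyl group as the reference group. Two new bonds close this ring: C9-C3 forms and C5-O2 forms.

The structures show how these atoms are joined at the start. In the five-membered ring of `Cl[C:7]1=[CH:5]C[CH:9]=[CH:8]1`, C7 carries the chlorine and is double-bonded to C5, C8 is double-bonded to C9, C7 is singly bonded to C8, and a methylene carbon links C5 to C9. In `CCC[CH:3]=[O:2]`, C3 carries the propyl group and is double-bonded to O2. The product is `CCC[C@@H:3]1[O:2][C@H:5]2C[C@@H:9]1[CH:8]=[C:7]2Cl`. There, C8-C7 rises to a double bond, C9-C8 drops to a single bond, C7-C5 drops to a single bond and C3-O2 drops to a single bond.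

The step drawn here, read from left to right, is a hetero-Diels-Alder reaction of a diene with a heterodienophile.

The saddle point and the minima on both sides were optimised at B3LYP-D3(BJ)/def2-SVP, and every other level here is a single point on those geometries. Three levels stand beside it: PBE0-D3(BJ)/def2-SVP, ωB97X-D/def2-SVP and ωB97M-V/def2-TZVP. Which way does each of them shift the barrier, and by how much? How high is the barrier at each level? What is the reaction energy at each?

Unless something else is named, an energy here is an electronic energy at B3LYP-D3(BJ)/def2-SVP in the gas phase and a barrier is counted from the separated molecules.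

Two of the three single-point levels keep the basis set of the optimisation and the third has its own, so those two are taken first. In the calculation, in electronic energy in the gas phase, the change from B3LYP-D3(BJ)/def2-SVP to PBE0-D3(BJ)/def2-SVP//B3LYP-D3(BJ)/def2-SVP lowers the barrier, counted from the separated molecules, by 2.7 kcal/mol. Next in line, in electronic energy in the gas phase, the change from B3LYP-D3(BJ)/def2-SVP to ωB97X-D/def2-SVP//B3LYP-D3(BJ)/def2-SVP raises the barrier, counted from the separated molecules, by 2.8 kcal/mol. For the level with the other basis set, in electronic energy in the gas phase, the change from B3LYP-D3(BJ)/def2-SVP to ωB97M-V/def2-TZVP//B3LYP-D3(BJ)/def2-SVP raises the barrier, counted from the separated molecules, by 3.7 kcal/mol.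

The barriers themselves come next, in the same order. The optimisation level gives a barrier of 19.2 kcal/mol in electronic energy above the separated molecules at B3LYP-D3(BJ)/def2-SVP in the gas phase. The first single point yields a barrier of 16.5 kcal/mol in electronic energy above the separated molecules at PBE0-D3(BJ)/def2-SVP//B3LYP-D3(BJ)/def2-SVP in the gas phase. The second yields a barrier of 22.0 kcal/mol in electronic energy above the separated molecules at ωB97X-D/def2-SVP//B3LYP-D3(BJ)/def2-SVP in the gas phase. The third yields a barrier of 22.9 kcal/mol in electronic energy above the separated molecules at ωB97M-V/def2-TZVP//B3LYP-D3(BJ)/def2-SVP in the gas phase.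

Now the reaction energies, again in that order. The optimisation level gives a reaction energy of -9.0 kcal/mol in electronic energy between the separate, relaxed molecules of the two sides at B3LYP-D3(BJ)/def2-SVP in the gas phase. The first single point yields a reaction energy of -17.3 kcal/mol in electronic energy between the separate, relaxed molecules of the two sides at PBE0-D3(BJ)/def2-SVP//B3LYP-D3(BJ)/def2-SVP in the gas phase. The second yields a reaction energy of -13.5 kcal/mol in electronic energy between the separate, relaxed molecules of the two sides at ωB97X-D/def2-SVP//B3LYP-D3(BJ)/def2-SVP in the gas phase. The third yields a reaction energy of -11.2 kcal/mol in electronic energy between the separate, relaxed molecules of the two sides at ωB97M-V/def2-TZVP//B3LYP-D3(BJ)/def2-SVP in the gas phase.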